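Two bonds have to break in `CN(C)C(=O)[C:2]1=[C:5](Cl)[CH2:3][C:9](=[O:1])[CH2:4]1>>CN(C)C(=O)[C:2]([C:5](Cl)=[CH2:3])=[CH2:4].[C-:9]#[O+:1]`: C3-C9 and C4-C9. Both belong to C9, the carbonyl carbon of the ring, and the list of bonds that change holds none that forms between atoms drawn apart. The reactant has a ring of five atoms: C9 is joined to the methylene carbons C3 and C4, C3 is joined to C5, C4 is joined to C2, and a double bond between C2 and C5 closes the ring. C5 bears the chlorine atom, C2 bears the dimethylamide group, and O1 is the carbonyl oxygen on C9.

Now follow the two cuts through the structures. Breaking C3-C9 and C4-C9 frees C9 and O1 as a separate molecule, carbon monoxide, so C9 goes from three bonded neighbours to one, and C9-O1 rises to a triple bond. The other four ring atoms stay joined as an open chain running C3, C5, C2, C4. Each cut leaves a methylene carbon one bond short: at one end C3-C5 rises to a double bond, and at the other C2-C4 rises to a double bond. C5 and C2 cannot hold these new double bonds and their old one as well, so C5-C2 drops to a single bond. The product is therefore a diene with C3 and C4 as its methylene ends, and with the chlorine atom and the dimethylamide group on its two inner carbons. C3 and C4 each keep their two hydrogen atoms, so no hydrogen atom moves. The dimethylamide group takes part in none of the bond changes as drawn. What remains to ask of this step is how high its barrier stands.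

No structure was relaxed in a solvent: each number there rests on single points at the gas-phase geometries and is set against the gas phase; energies are electronic, at B3LYP-D3(BJ)/def2-SVP, the barrier counted from the minimum at the reactant end of the path; 0.5 kcal/mol or less counts as about the same. For this loss of carbon monoxide, the calculation gives a barrier of 54.0 kcal/mol in the gas phase. Acetonitrile raises the barrier by 1.7 kcal/mol in the conductor-like model and raises it by 3.8 kcal/mol in SMD. Toluene raises the barrier by 1.0 kcal/mol in the conductor-like model and raises it by 3.2 kcal/mol in SMD. Acetonitrile leaves the barrier 0.7 kcal/mol above where toluene leaves it, both in the conductor-like model. Charges are IAO charges. The labelled atoms are the ring carbons C2, C3, C4, C5 and C9 and the oxygen O1, and the bonds that change at them are C3-C9, C4-C9, C3-C5, C2-C4, C5-C2 and C9-O1. The labelled atoms bear 0.40 e less charge, whatever its sign, at the transition state than at the reactant end of the path. Take 100 steps computed alike whose labelled atoms bear over 0.10 e less charge, signs aside, at the transition state: acetonitrile in the conductor-like model lowers the barrier in 31 of them, leaves it about the same in 36 and raises it in 33; this step is among the 33 with the higher barrier; in SMD acetonitrile raises this step's barrier.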